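I start with what is drawn. I take the azide `CC[N:5]=[N+:4]=[N-:6]`. The ethyl group sits on N5. N4 is the middle nitrogen. N6 is the terminal nitrogen, and it carries no substituent. Now the alkyne `c1ccc(C[C:8]#[CH:2])nc1`. C2 is the end of the triple bond and carries a hydrogen. C8 carries the pyridylmethyl group, a methylene joined to the ring carbon beside the pyridine nitrogen. I note the result: N5 and C8 bear the substituents, while N6 and C2 bear none.

The two ends of the azide can meet the two alkyne carbons in two ways. I write down both. On the substituted carbon at terminal nitrogen path, N5-C2 and N6-C8 form, as in `CC[N:5]=[N+:4]=[N-:6].c1ccc(C[C:8]#[CH:2])nc1>>CC[n:5]1[n:4][n:6][c:8](Cc2ccccn2)[cH:2]1`, and the product is `CC[n:5]1[cH:2][c:8](Cc2ccccn2)[n:6][n:4]1`. On the substituted carbon at substituted nitrogen path, N5-C8 and N6-C2 form, and the product is `CC[n:5]1[n:4][n:6][cH:2][c:8]1Cc1ccccn1`. Two bonds form on each path. Each product has a five-membered ring with three nitrogens in a row. In `CC[n:5]1[n:4][n:6][cH:2][c:8]1Cc1ccccn1` the ethyl group and the pyridylmethyl group stand on adjacent ring atoms, N5 and C8. In `CC[n:5]1[cH:2][c:8](Cc2ccccn2)[n:6][n:4]1` the ring atom C2 lies between N5 and C8.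

What would one expect from these structures alone? The forecaster reasoned that the two groups would come close across the forming bond when C8 meets N5. It reasoned that the other pairing would keep the two groups on opposite sides of the ring. The forecaster thought that the alkyne would have its larger occupied-orbital lobe on C2. It thought that N5 would seek that carbon, but this orbital pairing is mistaken: such a lobe best matches the azide's electrophilic end, which is the terminal nitrogen, N6. From that premise, the forecaster argued that both effects would point to the same transition state. The forecaster expected that the substituted carbon at terminal nitrogen path would have the lower barrier, and it expected that a clear gap would separate the two paths.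

For the energies, unless the sentence names something else, read every energy as electronic energy at ωB97M-V/def2-TZVP on geometries from B3LYP-D3(BJ)/def2-SVP in the gas phase and every barrier as measured from the separated molecules. The blind forecast that the substituted carbon at terminal nitrogen path would have the lower barrier does not hold: the barrier in electronic energy above the separated molecules at ωB97M-V/def2-TZVP//B3LYP-D3(BJ)/def2-SVP in the gas phase on the substituted carbon at terminal nitrogen path, 20.1 kcal/mol, is higher than that on the substituted carbon at substituted nitrogen path, 17.5 kcal/mol. On the size of the gap, the blind forecast of 1.5 kcal/mol for the gap by which the substituted carbon at terminal nitrogen path would lie below the other, both barriers taken in electronic energy above the separated molecules at ωB97M-V/def2-TZVP//B3LYP-D3(BJ)/def2-SVP in the gas phase, came out 4.1 kcal/mol too large.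

I have the heights. Now I want the structures behind them, so I go to the two saddle points. The bond orders are of Wiberg's kind, in the IAO basis, at B3LYP-D3(BJ)/def2-SVP.

I take the substituted carbon at terminal nitrogen path and look at its two forming bonds. N6-C8 at the transition state of the substituted carbon at terminal nitrogen path, 2.21 Å, is longer than N5-C2, 2.16 Å. N5-C2 stands at 23% of its change in bond order at the transition state of the substituted carbon at terminal nitrogen path, and N6-C8 stands at 21% of its change in bond order. I compare the two bonds on this path. N5-C2 and N6-C8 are about equally far along at the transition state of the substituted carbon at terminal nitrogen path.

I repeat the reading on the substituted carbon at substituted nitrogen path. N6-C2 at the transition state of the substituted carbon at substituted nitrogen path, 2.13 Å, is shorter than N5-C8, 2.21 Å. N5-C8 stands at 20% of its change in bond order at the transition state of the substituted carbon at substituted nitrogen path, and N6-C2 stands at 24% of its change in bond order. Again I compare the two bonds. N6-C2 and N5-C8 are about equally far along at the transition state of the substituted carbon at substituted nitrogen path.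

Where do these saddle points stand between reactants and products? The transition state is early in both paths.

I can commit to the verdict now. The substituted carbon at substituted nitrogen path is favoured over the substituted carbon at terminal nitrogen path, of the paths computed. I put the gap beside it. The barrier in electronic energy above the separated molecules at ωB97M-V/def2-TZVP//B3LYP-D3(BJ)/def2-SVP in the gas phase of the substituted carbon at substituted nitrogen path lies 2.6 kcal/mol below that of the substituted carbon at terminal nitrogen path.

What about the two triazole products? The reaction energy in electronic energy between the separate, relaxed molecules of the two sides at ωB97M-V/def2-TZVP//B3LYP-D3(BJ)/def2-SVP in the gas phase on the substituted carbon at substituted nitrogen path, -77.4 kcal/mol, is lower than that on the substituted carbon at terminal nitrogen path, -75.8 kcal/mol.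

I finish with a second pair of barriers. The barrier in electronic energy above the separated molecules at B3LYP-D3(BJ)/def2-SVP in the gas phase on the substituted carbon at terminal nitrogen path, 14.6 kcal/mol, is higher than that on the substituted carbon at substituted nitrogen path, 10.9 kcal/mol.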